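`CC(=O)OCC[C:6](=[O:4])[CH2:1][SiH3:5]>>CC(=O)OCC[C:6]([O:4][SiH3:5])=[CH2:1]`

`CCOC(=O)C[C:6](=[O:4])[CH2:1][SiH3:5]>>CCOC(=O)C[C:6]([O:4][SiH3:5])=[CH2:1]`

Read from left to right, both reactions drawn here are of one class: each is a 1,3-shift of a silyl group from carbon to oxygen.

Both reactions share one reacting core. In each reactant, the ketone carbon C6 carries a double bond to O4 and a single bond to the methylene carbon C1, and C1 bears the silyl group through Si5. In the same step, the Si5-O4 bond forms and the Si5-C1 bond breaks, which carries the silyl group from C1 to O4. C1-C6 rises to a double bond, and C6-O4 drops to a single bond. The remaining substituent on C6 begins with a second methylene carbon, which has no label and takes no part in these bond changes. This methylene bears the one group that differs. In the acetoxymethyl member, it carries the acetoxymethyl group, a further methylene joined through oxygen to an acetyl carbonyl. In the ethoxycarbonyl member, it carries the ethoxycarbonyl group, an ester carbonyl carbon bonded directly to that methylene and bearing an ethoxy group. The changed group sits further off from the reacting atoms, with one methylene carbon between it and C6. Each product is a silyl enol ether: C1 is a terminal methylene double-bonded to C6, and O4 links C6 to the silyl group.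

The numbers compared are electronic energies in the gas phase; a barrier means, for both members, the height above the reactant at its lowest located minimum; no lower barrier is named where the two lie within 1.0 kcal/mol; each structure is the one optimised at B3LYP-D3(BJ)/def2-SVP, whatever the level of its energy. At B3LYP-D3(BJ)/def2-SVP one finds a barrier of 31.4 kcal/mol for the acetoxymethyl member and of 33.0 kcal/mol for the ethoxycarbonyl member, a gap of 1.6 kcal/mol with the acetoxymethyl member as the lower. For the acetoxymethyl member the barrier at B3LYP-D3(BJ)/def2-TZVP is 29.8 kcal/mol, for the ethoxycarbonyl member it is 30.8 kcal/mol, a gap of 1.0 kcal/mol: too close to call. Set against B3LYP-D3(BJ)/def2-SVP, B3LYP-D3(BJ)/def2-TZVP moves the acetoxymethyl member's barrier by -1.6 kcal/mol and the ethoxycarbonyl member's by -2.2 kcal/mol; the gap, the ethoxycarbonyl member's barrier less the acetoxymethyl member's, goes from +1.6 kcal/mol to +1.0 kcal/mol: a move of 0.6 kcal/mol. For the 196 pairs counted in this class, which 185 reactions make up, the median size of a barrier's move is 1.6 kcal/mol, that of a gap's move 0.4 kcal/mol; 0.7 kcal/mol or less holds for eight of ten gaps; where the gap is called at B3LYP-D3(BJ)/def2-SVP, in 127 pairs, the order holds at B3LYP-D3(BJ)/def2-TZVP in 115, turns in none and is too close to call in 12; this pair is among those counted. Should a further pair of this class come up, what the gap is at B3LYP-D3(BJ)/def2-SVP serves as the estimate at B3LYP-D3(BJ)/def2-TZVP, and 0.7 kcal/mol is what eight of ten keep within; against a gap's 0.4 kcal/mol, a barrier's own median move is 1.6 kcal/mol: twice as much or more; what is counted is how the change of level carries through a pair, not the error of either level. This pair's own move of the gap, 0.6 kcal/mol, lies within the 0.7 kcal/mol of eight in ten; the pair's order, called at B3LYP-D3(BJ)/def2-SVP, comes too close to call at B3LYP-D3(BJ)/def2-TZVP.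

How often such an estimate holds was counted on some computed cases of the class; for further cases it may hold less often.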